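`C[SiH:4](C)[C@@H:9]1[CH:5]=[CH:2][CH:3]=[C:8]1C(F)(F)F`

Si4-C5 has to be made and Si4-C9 has to be broken: `C[SiH:4](C)[C@@H:9]1[CH:5]=[CH:2][CH:3]=[C:8]1C(F)(F)F>>C[SiH:4](C)[C@H:5]1[CH:9]=[C:8](C(F)(F)F)[CH:3]=[CH:2]1`. The step drawn here, read from left to right, is a [1,5]-sigmatropic shift of a silyl group around a cyclopentadiene ring. Reactant and product are neutral isomers, drawn with no formal charge. The reactant has a five-membered carbon ring of C9, C5, C2, C3 and C8, and C9 is its one saturated member. That carbon bears a hydrogen and the silyl group, and Si4 itself carries one hydrogen and two methyl groups. The ring neighbours of C9 are C5 and C8. C5 bears a hydrogen and is double-bonded to C2. C8 bears the trifluoromethyl group and no hydrogen, and is double-bonded to C3. C2 and C3 each bear a hydrogen and are joined by a single bond. So the silyl group starts on the carbon next to the trifluoromethyl carbon, and its new home, C5, is the other neighbour of C9. Four ring bonds change their order in the same step. C9-C8 rises to a double bond, and C2-C3 rises to a double bond. C5-C2 drops to a single bond, and C3-C8 drops to a single bond. The two methyl groups stay on Si4, and the trifluoromethyl group stays on C8. New in the product is the bond Si4-C5, which makes C5 the saturated ring carbon, with a hydrogen and the silyl group. C9 now bears a hydrogen and a double bond to C8, and it stands between the silyl carbon and the trifluoromethyl carbon. Gas phase, electronic energies, barriers from the reactant at its lowest located minimum; the geometries come from B3LYP-D3(BJ)/def2-SVP. At B3LYP-D3(BJ)/def2-SVP this step's barrier is 14.2 kcal/mol, at B3LYP-D3(BJ)/def2-TZVP 13.9 kcal/mol: a move by -0.3 kcal/mol. The class's own record, 212 steps computed alike: a median move of -0.1 kcal/mol, eight of ten from -0.5 kcal/mol to +0.3 kcal/mol: this step lies inside that span. Between B3LYP-D3(BJ)/def2-SVP and B3LYP-D3(BJ)/def2-TZVP the class's median move is small, -0.1 kcal/mol: on a next step of this class computed alike it is the allowance that counts: 0.4 kcal/mol around the barrier at B3LYP-D3(BJ)/def2-SVP with the median added, as in eight of ten or more of these steps. Tried on this step: 14.1 kcal/mol expected, 13.9 kcal/mol found at B3LYP-D3(BJ)/def2-TZVP: off by 0.2 kcal/mol, inside the allowance.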